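Here is the drawing on the board, and we take it slowly: `C[C:6]#[N+:7][CH2-:2].C[C:1](C)=[CH:3][N+](=O)[O-]>>C[C:6]1=[N:7][CH2:2][C:1](C)(C)[C@H:3]1[N+](=O)[O-]`. The forecaster thought at once of a charged carbon end meeting a strongly polarised alkene. The step drawn here, read from left to right, is a 1,3-dipolar cycloaddition of a nitrile ylide to an alkene. Partner A is `[CH2-:2][N+:7]#[C:6]C`, which bears C2, C6 and N7, and partner B is `C[C:1](C)=[CH:3][N+](=O)[O-]`, which bears C1 and C3.

We can read the rest off the drawing. C2 carries the formal negative charge and N7 the formal positive one. C6 bears one methyl group, C1 bears two methyl groups, and C3 bears the nitro group. Two bonds form, C6-C3 and C2-C1. The product `C[C:6]1=[N:7][CH2:2][C:1](C)(C)[C@H:3]1[N+](=O)[O-]` has a five-membered ring. In that ring C6 is double bonded to N7, and the C3-C1 double bond has become a single bond.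

Now let us follow the forecaster, who had only these structures to go on. The forecaster reasoned that C2 should be the most nucleophilic atom and that C1 should be the site of attack. It reasoned that the nitro group would take up the charge arriving at C3. The forecaster expected C2-C1 to be the tighter contact at the saddle point and C6-C3 to be the looser one. The forecaster argued that the two methyl groups on C1 would resist the approach of C2. That contact should stay longer than it would without them. The forecaster thought that the reactivity of the charged end should hold the barrier down. It reasoned that the two methyl groups should hold it up. The forecaster concluded that the transition state should be early because both forming bonds would still be long and both partners would stay close to their own shapes.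

Now we turn to the calculation. The path has a single stage, and the saddle point has a single imaginary frequency of 254i cm-1. Let us stand at that point and look at the bond to the nitro-bearing carbon, where the optimised structure has a C6-C3 distance of 2.54 Å at the transition state. The forecast of 2.55 Å for C6-C3 turned out 0.01 Å too long, which counts as a hit. Next we walk across to the other new bond, and the calculation places it at a C2-C1 distance of 2.44 Å. The forecast of 2.25 Å for C2-C1 turned out 0.19 Å too short. For scale, the finished ring has a C6-C3 distance of 1.52 Å at the product end of the path and a C2-C1 distance of 1.56 Å.

A word on terms: the bond orders are of Wiberg's kind, in the IAO basis and the charges are IAO charges, at B3LYP-D3(BJ)/def2-SVP. Now, how far have the bonds come? The saddle point carries C6-C3 with a bond order of 0.13 at the transition state and C2-C1 with a bond order of 0.26. The same structure holds C3-C1 with a bond order of 1.54 and C2-N7 with a bond order of 1.36. We also write on the board a synchronicity of 0.66 at the transition state. The two forming bonds have made 20% of their change in bond order on average at the transition state. The blind forecast that the transition state would be early holds: the saddle point is early.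

Let us put two charges up as well. On the carbon bearing one methyl group we set side by side C6 with a charge of -0.04 e at the reactant end of the path and C6 with a charge of 0.12 e at the transition state. On the nitro-bearing carbon the pair reads C3 with a charge of -0.13 e at the reactant end of the path and C3 with a charge of -0.16 e at the transition state.

Which pair of frontier orbitals sits closer? The gap from the HOMO of partner B to the LUMO of partner A at B3LYP-D3(BJ)/def2-SVP, 7.6 eV, is larger than the gap from the HOMO of partner A to the LUMO of partner B at B3LYP-D3(BJ)/def2-SVP, 3.1 eV.

Energies come next, and we fix the convention before writing any down. Unless something else is named, barriers are counted from the complex of the two partners and given in free energy (low modes after Grimme, 1 M), in the gas phase, at PBE0-D3(BJ)/def2-TZVP//B3LYP-D3(BJ)/def2-SVP. What does it cost to bend the two partners into shape? The electronic distortion energy of partner B at B3LYP-D3(BJ)/def2-SVP in the gas phase, 6.2 kcal/mol, is smaller than that of partner A, 12.5 kcal/mol. Against that cost stands an electronic interaction energy of -20.4 kcal/mol between the two distorted partners at the transition state at B3LYP-D3(BJ)/def2-SVP in the gas phase. Across the whole step the calculation has a reaction energy of -62.5 kcal/mol at PBE0-D3(BJ)/def2-TZVP//B3LYP-D3(BJ)/def2-SVP in the gas phase, in free energy (low modes after Grimme, 1 M), between the minima at the two ends of the path.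

Last comes the climb itself. On the geometries optimised at B3LYP-D3(BJ)/def2-SVP, the saddle point's and those of the minima on both sides, the barrier in free energy (low modes after Grimme, 1 M) above the complex of the two partners in the gas phase comes to 7.9 kcal/mol at B3LYP-D3(BJ)/def2-SVP, 8.1 kcal/mol at B3LYP-D3(BJ)/def2-TZVP, 7.7 kcal/mol at M06-2X/6-31G(d), 9.8 kcal/mol at ωB97X-D/def2-SVP and 6.6 kcal/mol at PBE0-D3(BJ)/def2-TZVP. The blind forecast of 12.0 kcal/mol for the barrier in free energy (low modes after Grimme, 1 M) above the complex of the two partners at PBE0-D3(BJ)/def2-TZVP//B3LYP-D3(BJ)/def2-SVP in the gas phase turned out 5.4 kcal/mol too high.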